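How much energy does the step drawn below demand? The reaction is `c1(ccc(-c2nc3c(c(-c4[nH]c5c([n:3]ccc5)n4)c2)cccc3)cc1)F.[CH2:1]([Br:6])C=C>>c1c(F)ccc(-c2nc3c(cccc3)c(c2)-c2nc3[n+:3]([CH2:1]C=C)cccc3[nH]2)c1.[Br-:6]`. The drawing shows a displacement of halide from an alkyl halide by the ring nitrogen of a pyridine-type heteroarene. The substrate holds a six-membered ring fused to a five-membered ring, and the five-membered ring has two nitrogens, one of them carrying hydrogen. The carbon between those two nitrogens carries a second fused ring system, which bears a fluorophenyl group. The six-membered ring of the first fused pair holds one nitrogen. That nitrogen is N3, and one of its neighbours is a fusion carbon. In the allyl bromide, C1 is a methylene carbon bonded to Br6 and to one carbon of a carbon-carbon double bond. N3-C1 forms and C1-Br6 breaks. In the product, N3 bears a formal positive charge and Br6 stands alone as bromide.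

In what follows, GFN2-xTB gave the Wiberg bond orders and the charges. How long are the two bonds at the transition state, and how far has each changed there? The reactant side has C1-Br6 measuring 1.97 Å at the start of the path, and the product side has N3-C1 of length 1.48 Å in the path's last minimum. The saddle point shows an N3-C1 length of 1.91 Å and C1-Br6 at 2.63 Å in the transition state. The computation gives N3-C1 with a bond order of 0.43 and C1-Br6 with a bond order of 0.36. Which of the two molecules gives up charge? The substrate has given up charge at the transition state, and the allyl bromide has taken up charge at the transition state.

That leaves the height of the step. Both geometries and energies were computed with the neural network potential OrbMol v2. For the energies, barriers count from the complex of the two partners, as gas-phase free energy (298 K, 1 atm, Grimme's treatment of low modes), except where stated. In the calculation, the step has a 32.4 kcal/mol barrier. The path began from a single initial conformer. The potential was built to copy ωB97M-V with def2-TZVPD.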